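Which bonds change in the step `CO[C:2]1=[C:7](C)[CH2:4][S:9](=O)(=O)[CH2:6]1>>CO[C:2]([C:7](C)=[CH2:4])=[CH2:6].O=[S:9]=O`, and how high is its barrier?

The methoxy group sits on C2 and the methyl group on C7, and these two carbons carry the double bond of the ring in `CO[C:2]1=[C:7](C)[CH2:4][S:9](=O)(=O)[CH2:6]1`. Next to them stand two methylene carbons: C6 is bonded to C2, and C4 is bonded to C7. Both methylene carbons are bonded to S9, which carries two oxygens, the sulfone group. The drawn ring has five members, four carbons and one sulfur. Its two sides differ: C6 stands next to the carbon with the methoxy group, C4 next to the carbon with the methyl group.

On the product side stand the open-chain diene `[CH2:4]=[C:7](C)[C:2](=[CH2:6])OC` and sulfur dioxide, `O=[S:9]=O`. Reading the two sides against each other gives the bond changes. C4-S9 breaks and C6-S9 breaks, and S9 leaves with both of its oxygens. The four carbons stay linked in the same sequence: C6, C2, C7, C4. In the same step C4-C7 rises to a double bond, C2-C6 rises to a double bond and C7-C2 drops to a single bond. The diene has its methylene ends at C4 and C6, with the methoxy group still on C2 and the methyl group still on C7. No hydrogen changes place, and no atom bears a formal charge on either side. The whole change is one reaction step, with one saddle point between the ring compound and the two products. What remains is the height of that saddle point.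

Each number in a solvent rests on single points at the gas-phase geometries, in electronic energy at B3LYP-D3(BJ)/def2-SVP, and is set against the gas phase; the barrier is counted from the minimum at the reactant end of the path; up to 0.5 kcal/mol counts as about the same. For this step the calculation finds a barrier of 17.9 kcal/mol in the gas phase. Acetonitrile raises the barrier by 0.2 kcal/mol in the conductor-like model and raises it by 0.3 kcal/mol in SMD: both count as about the same as in the gas phase. Toluene raises the barrier by 0.2 kcal/mol in the conductor-like model and raises it by 0.3 kcal/mol in SMD: both count as about the same as in the gas phase. In the conductor-like model the barrier comes out about the same in acetonitrile and in toluene: 0.0 kcal/mol apart. The charges are IAO charges. The labelled atoms are, as drawn, C2, C7, C4, C6 and S9: at them C4-S9 and C6-S9 break, C4-C7 and C2-C6 rise to double bonds, and C7-C2 drops to a single bond. Signs aside, the labelled atoms bear 0.52 e less charge at the transition state than at the reactant end of the path. Take 100 steps computed alike whose labelled atoms bear over 0.10 e less charge, signs aside, at the transition state: acetonitrile in the conductor-like model lowers the barrier in 31 of them, leaves it about the same in 36 and raises it in 33; this step is among the 36 with about the same barrier; in SMD acetonitrile leaves this step's barrier about the same. B3LYP-D3(BJ)/def2-SVP puts this step's gas-phase barrier too low: on the same geometries ωB97M-V/def2-TZVP gives 31.4 kcal/mol.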